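`CC(=O)[C:6]#[N+:2][O-:5].C[C:3](c1ncco1)=[O:9]`

Reading the drawing, an acetyl group sits on C6, and a methyl group and an oxazole ring sit on C3: `CC(=O)[C:6]#[N+:2][O-:5].C[C:3](c1ncco1)=[O:9]>>CC(=O)[C:6]1=[N:2][O:5][C@@:3](C)(c2ncco2)[O:9]1`.

As drawn, from left to right, this step is a 1,3-dipolar cycloaddition of a nitrile oxide to a carbonyl group.

In `CC(=O)[C:6]#[N+:2][O-:5]`, C6 is triply bonded to N2, which carries a formal positive charge, and N2 holds O5, which carries a formal negative charge. The partner `C[C:3](=[O:9])c1ncco1` is a ketone: C3 is double-bonded to O9, and the oxazole ring, five-membered with one nitrogen and one oxygen, is joined to C3 through the carbon that stands between those two atoms. Two bonds form: C6-O9 joins the carbon end of the nitrile oxide to the carbonyl oxygen, and O5-C3 joins its oxygen end to the carbonyl carbon. O9-C3 drops to a single bond. C6-N2 is triple in the nitrile oxide and double in the product `CC(=O)[C:6]1=[N:2][O:5][C@@:3](C)(c2ncco2)[O:9]1`, and N2 and O5 carry no formal charge there. The product's new ring has five atoms, C6, N2, O5, C3 and O9, and C3 is a drawn stereocentre.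

The structures are the gas-phase ones throughout, and a solvent model is laid on them in single-point calculations; barriers are told in electronic energy, at B3LYP-D3(BJ)/def2-SVP; every barrier is taken from the separated molecules. For this step a barrier of 7.8 kcal/mol in the gas phase stands beside one of 11.4 kcal/mol in a conductor-like polarizable continuum model of acetonitrile, and the shift is +3.6 kcal/mol. In the class as counted, 72 steps, the shift of the barrier has +2.8 kcal/mol as its median and +2.3 kcal/mol to +3.5 kcal/mol as the span of eight in ten; this step is one of the counted; it lies above that span. For a further step that belongs to this class, the class's rule gives that step's barrier in the conductor-like model of acetonitrile as the one in the gas phase plus 2.8 kcal/mol; the margin that goes with the estimate is 0.7 kcal/mol, the farthest that the span runs from its median; the margin takes up the spread of the shift: how near a continuum model comes to a real solvent is another matter. On the present step 7.8 kcal/mol plus 2.8 kcal/mol comes out at 10.6 kcal/mol, beside 11.4 kcal/mol computed in the conductor-like model of acetonitrile; the two lie 0.8 kcal/mol apart, outside the margin; with nothing added the gap would be 3.6 kcal/mol.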